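`CC(=O)c1ccc(-c2cc[c:4]([N:6]=[N+:5]=[N-:9])[n:3]c2)cc1`

Notes to self, one intramolecular step. C4 of the pyridine ring carries the azide chain, and the ring nitrogen N3 is bonded directly to C4. C4 has no hydrogen: its neighbours are N3, N6 and one ring carbon. Along the chain, N6 is bonded to C4, N5 is the central nitrogen with a formal positive charge, and N9 is the terminal nitrogen with a formal negative charge. Opposite C4 in the pyridine ring stands a benzene ring, and that ring has an acetyl group at its para position.

The whole change as drawn: `CC(=O)c1ccc(-c2cc[c:4]([N:6]=[N+:5]=[N-:9])[n:3]c2)cc1>>CC(=O)c1ccc(-c2cc[c:4]3[n:6][n:5][n:9][n:3]3c2)cc1`

As drawn, from left to right, this step is an azide-tetrazole ring closure.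

There is one molecule on each side, so nothing leaves and nothing comes in. The new bond is N3-N9, and it joins the end of the chain to the ring nitrogen. The drawn product therefore has a five-membered ring fused to the six-membered one. No bond is marked as breaking.

By bond order is meant the Wiberg bond order in the IAO basis, by charge the IAO charge, at B3LYP-D3(BJ)/def2-SVP. That gives me the open questions. How close are N3 and N9 at the transition state, and how far has their bond got? Does N5-N9 still read as a double bond there? Where does C4-N6 stand? What happens to the charge on the two ends of the new bond?

Start with the distance. The optimised transition state shows an N3-N9 distance of 1.97 Å at the transition state, against an N3-N9 distance of 1.35 Å at the product end of the path. The new contact carries a bond order of 0.45 for N3-N9 at the transition state; N3-N9 has covered 37% of the way to its product bond order. Along the chain, the calculation has a bond order of 2.09 for N5-N9 and a bond order of 1.19 for C4-N6.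

Now the charges on the two ends. The ring atom appears as N3 with a charge of -0.31 e at the reactant end of the path and N3 with a charge of -0.18 e at the transition state. The chain end appears as N9 with a charge of -0.13 e at the reactant end of the path and N9 with a charge of -0.07 e at the transition state.

Where on the path does this point lie? The transition state is early, and the path has a single stage.

Next, how high is the climb? The level is ωB97M-V/def2-TZVP//B3LYP-D3(BJ)/def2-SVP in the gas phase and the energies are given in electronic energy with zero-point energy, unless something else is named; a barrier is counted from the reactant at its lowest located minimum. The calculation gives a 19.7 kcal/mol barrier in electronic energy with zero-point energy above the reactant at its lowest located minimum at ωB97M-V/def2-TZVP//B3LYP-D3(BJ)/def2-SVP in the gas phase.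

And where does the step end? It closes with a reaction energy of -2.9 kcal/mol in electronic energy with zero-point energy between the separate, relaxed molecules of the two sides at ωB97M-V/def2-TZVP//B3LYP-D3(BJ)/def2-SVP in the gas phase.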